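Notes to self, the step as drawn: `O=C(Nc1nc(c2c(n1)n([C@@H]1[C@@H]3C[C@]3(O)[C@H](C1)O)cn2)O)c1ccc(-[c:1]2[n:8][n:4][c:9](C)[n:11][n:10]2)cc1.[CH:5]1=[CH:7]CC1>>C1C[C@H:5]2[C@:1]3([N:8]=[N:4][C@:9]([N:11]=[N:10]3)([C@@H:7]12)C)c1ccc(C(Nc2nc3c(ncn3[C@@H]3[C@@H]4C[C@@]4([C@H](C3)O)O)c(n2)O)=O)cc1`.

The forecaster thought first of the tetrazine ring as electron-poor, with its ring carbons C1 and C9 meeting the alkene carbons C5 and C7. The forecaster had the drawings, the changing bonds, the method and the questions, but no number. The forecaster pictured both carbon-carbon bonds forming in one concerted step. The forecaster reasoned that the main electronic driver would be donation from the alkene into the low-lying empty orbital of the ring.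

Barrier next. The forecaster reasoned that the bent carbons of the cyclobutene would distort easily. The forecaster judged this alkene to be only moderately activated all the same. The forecaster argued that the aryl group with its amide would make the tetrazine slightly more electrophilic. The methyl group was thought to donate weakly. The far-off purine-like and sugar-like parts should matter only through weak dispersion attraction in the gas phase. The forecaster reasoned that this attraction would lower the barrier. The forecaster inferred a figure for the barrier from these points.

Geometry next. The forecaster assumed a clearly exothermic step with well-matched partners. The transition state should be early, with both forming bonds long. The forecaster reasoned that the unsymmetrical tetrazine would make the step mildly asynchronous. The forecaster judged the aryl-bearing C1 to be the more electrophilic end. C1-C5 should be the shorter of the two forming bonds, with C9-C7 the longer.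

Now the calculation. Read left to right, the step is a cycloaddition of an alkene to a tetrazine, as far as the bicycle that still holds nitrogen. Reading the drawing: the substrate carries a methyl group on C9 and an aryl group on C1. The cyclobutene is a four-membered ring with one double bond. That double bond joins C5 and C7. C1-C5 and C9-C7 are the new bonds.

The neural network potential OrbMol v2 gave both geometries and energies. The potential approximates ωB97M-V with def2-TZVPD. Geometries and energies both include a correction from a small network trained on like steps at the potential's target DFT level. Values are gas-phase electronic energy, counted from the isolated molecules.

How high is the climb? This step has a barrier that comes to 8.5 kcal/mol; the blind forecast of 10.5 kcal/mol for the barrier turned out 2.0 kcal/mol too high. Comparing the two sides of the drawn step, the calculation shows a -29.6 kcal/mol reaction energy between the separated, relaxed molecules of both sides. The barrier belongs to a single initial conformer.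

Then the bonds of the saddle point. Bond orders (Wiberg) and charges are from GFN2-xTB. In the product, N4-N8 and N10-N11 are drawn as double bonds and C5-C7 as a single bond. The alkene bond shows a bond order of 1.53 for C5-C7 at the transition state. Around the aryl-bearing carbon the calculation yields a bond order of 1.24 for N8-C1 and a bond order of 1.23 for C1-N10. Around the methyl-bearing carbon the picture has a bond order of 1.23 for C9-N4 and a bond order of 1.23 for C9-N11. The two nitrogen-nitrogen bonds show a bond order of 1.53 for N4-N8 and a bond order of 1.54 for N10-N11.

Last, the new bonds themselves. For scale, the product has a C1-C5 separation of 1.55 Å at the product end of the path and a C9-C7 distance of 1.54 Å in the path's last minimum. The optimised saddle point has a bond order of 0.27 for C1-C5 in the transition structure and a C1-C5 distance of 2.18 Å in the transition structure. The guess of 2.21 Å for C1-C5 ended up 0.03 Å too long. The other new bond shows a bond order of 0.31 for C9-C7 and a C9-C7 distance of 2.12 Å at the transition state. The guess of 2.28 Å for C9-C7 turned out 0.16 Å too long. The guess that C1-C5 would be the shorter of the two forming bonds did not hold.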